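Notes to self on this step. The drawing comes first: `C[S@+:2]([CH2-:1])[CH2:9][CH:3](CC#N)CC#N>>C[S:2][CH3:1].N#CC[C:3](CC#N)=[CH2:9]`. S2 is a sulfonium centre carrying a methyl group, the carbanionic methylene C1 and the methylene C9. C9 is joined to C3, and C3 bears H3 and two cyanomethyl groups. The formal charges sit next to each other, plus on S2 and minus on C1. On the right stand a neutral sulfide and an alkene with C3 and C9 doubly bonded. As drawn, from left to right, this step is an alpha',beta elimination of a free sulfonium ylide over five centres, the ylide carbon taking the beta hydrogen, giving an alkene and a sulfide. As drawn, H3-C1 forms, H3-C3 breaks and C9-S2 breaks, and the reacting atoms form a ring of five atoms at the transition state.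

The forecaster reasoned that the ylide lay high in energy because its negative charge stayed localised on C1 next to the sulfonium centre. Two closed-shell neutrals with the charge separation gone and a carbon-carbon double bond gained should lie strongly downhill. The forecaster judged that the barrier depended on the cost of the cyclic transition state and on the acidity of H3. It reasoned that the cyano groups stood one carbon removed from C3 and would help only weakly, so H3 should behave like an ordinary tertiary alkyl hydrogen. The forecaster expected the nascent alkene to ease the transition state somewhat. It thought that the strong base on C1 was already held close to H3, and that no entropic price would be paid for bringing the partners together.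

Now the climb itself. Unless something else is named, an energy here is an electronic energy at ωB97M-V/def2-TZVP on geometries from B3LYP-D3(BJ)/def2-SVP in the gas phase and a barrier is counted from the reactant at its lowest located minimum. The calculation gives a barrier that comes to 15.4 kcal/mol above the reactant at its lowest located minimum, in electronic energy at ωB97M-V/def2-TZVP//B3LYP-D3(BJ)/def2-SVP in the gas phase. On the height of the climb, the blind forecast of 23.0 kcal/mol for the barrier in electronic energy above the reactant at its lowest located minimum at ωB97M-V/def2-TZVP//B3LYP-D3(BJ)/def2-SVP in the gas phase turned out 7.6 kcal/mol too high.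

Next, the same saddle point in other kinds of energy. With zero-point energy the calculation reports a barrier that comes to 13.1 kcal/mol above the reactant at its lowest located minimum, in electronic energy with zero-point energy at ωB97M-V/def2-TZVP//B3LYP-D3(BJ)/def2-SVP in the gas phase. Enthalpy comes next, with a barrier that comes to 12.7 kcal/mol above the reactant at its lowest located minimum, in enthalpy at ωB97M-V/def2-TZVP//B3LYP-D3(BJ)/def2-SVP in the gas phase. Harmonic free energy brings a barrier that comes to 13.8 kcal/mol above the reactant at its lowest located minimum, in free energy (harmonic, 1 atm) at ωB97M-V/def2-TZVP//B3LYP-D3(BJ)/def2-SVP in the gas phase. The molar standard state goes with a barrier that comes to 13.8 kcal/mol above the reactant at its lowest located minimum, in free energy (harmonic, 1 M) at ωB97M-V/def2-TZVP//B3LYP-D3(BJ)/def2-SVP in the gas phase.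

The treatment of low modes after Grimme gives each vibration an entropy between that of a harmonic oscillator and that of a free rotor, closer to the rotor the softer the vibration, while zero-point energy and enthalpy stay harmonic. That treatment brings a barrier that comes to 13.5 kcal/mol above the reactant at its lowest located minimum, in free energy (low modes after Grimme, 1 atm) at ωB97M-V/def2-TZVP//B3LYP-D3(BJ)/def2-SVP in the gas phase. Its molar counterpart is a barrier that comes to 13.5 kcal/mol above the reactant at its lowest located minimum, in free energy (low modes after Grimme, 1 M) at ωB97M-V/def2-TZVP//B3LYP-D3(BJ)/def2-SVP in the gas phase.

Now keep the geometries and change the method. The barrier in electronic energy above the reactant at its lowest located minimum in the gas phase, always with the saddle point and the minima on both sides as optimised at B3LYP-D3(BJ)/def2-SVP, comes to 6.1 kcal/mol at B3LYP-D3(BJ)/def2-SVP, 10.1 kcal/mol at M06-2X/6-31G(d), 7.4 kcal/mol at PBE0-D3(BJ)/def2-SVP, 11.3 kcal/mol at ωB97X-D/6-311+G(d,p) and 15.4 kcal/mol at ωB97M-V/def2-TZVP. Step by step, going from B3LYP-D3(BJ)/def2-SVP to PBE0-D3(BJ)/def2-SVP//B3LYP-D3(BJ)/def2-SVP, in electronic energy in the gas phase, raises the barrier, counted from the reactant at its lowest located minimum, by 1.3 kcal/mol. Likewise, going from B3LYP-D3(BJ)/def2-SVP to M06-2X/6-31G(d)//B3LYP-D3(BJ)/def2-SVP, in electronic energy in the gas phase, raises the barrier, counted from the reactant at its lowest located minimum, by 4.0 kcal/mol. And going from B3LYP-D3(BJ)/def2-SVP to ωB97X-D/6-311+G(d,p)//B3LYP-D3(BJ)/def2-SVP, in electronic energy in the gas phase, raises the barrier, counted from the reactant at its lowest located minimum, by 5.2 kcal/mol.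

Continuum solvent models come last. First, going from the gas phase to a conductor-like polarizable continuum model of acetonitrile at B3LYP-D3(BJ)/def2-SVP, in electronic energy, raises the barrier, counted from the reactant at its lowest located minimum, by 2.1 kcal/mol. Then, going from the gas phase to the SMD (solvation model based on density) continuum model of acetonitrile at B3LYP-D3(BJ)/def2-SVP, in electronic energy, raises the barrier, counted from the reactant at its lowest located minimum, by 2.4 kcal/mol. Next, going from the gas phase to a conductor-like polarizable continuum model of toluene at B3LYP-D3(BJ)/def2-SVP, in electronic energy, raises the barrier, counted from the reactant at its lowest located minimum, by 1.1 kcal/mol. Finally, going from the gas phase to the SMD (solvation model based on density) continuum model of toluene at B3LYP-D3(BJ)/def2-SVP, in electronic energy, moves the barrier, counted from the reactant at its lowest located minimum, by 0.8 kcal/mol: the two values count as about the same.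

Where does the step lead? The path ends with a reaction energy that comes to -34.1 kcal/mol between the minima at the two ends of the path, in electronic energy at ωB97M-V/def2-TZVP//B3LYP-D3(BJ)/def2-SVP in the gas phase. The calculation also has a reaction energy that comes to -37.9 kcal/mol between the minima at the two ends of the path, in electronic energy at B3LYP-D3(BJ)/def2-SVP in the gas phase. The step closes with a reaction energy that comes to -26.7 kcal/mol between the separate, relaxed molecules of the two sides, in electronic energy at ωB97M-V/def2-TZVP//B3LYP-D3(BJ)/def2-SVP in the gas phase. The blind forecast of -36.0 kcal/mol for the reaction energy in electronic energy between the separate, relaxed molecules of the two sides at ωB97M-V/def2-TZVP//B3LYP-D3(BJ)/def2-SVP in the gas phase turned out 9.3 kcal/mol too low.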